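`[Pd:2]<-1([Br:5])(<-[CH2:1]=[CH2:4]1)(<-[P:3](c1ccccc1)(C)C)[c:6]1cc(c2ccc(-c3[nH]c4c(c3)cccc4)nc2c1O)Cl`

Start with what stays the same on both sides: the quinoline frame comes through untouched, with its hydroxyl group on the ring carbon next to C6, its chlorine on the same ring, and its indolyl group on the carbon next to the ring nitrogen. Here is the step, from the ethene complex to its product: `[Pd:2]<-1([Br:5])(<-[CH2:1]=[CH2:4]1)(<-[P:3](c1ccccc1)(C)C)[c:6]1cc(c2ccc(-c3[nH]c4c(c3)cccc4)nc2c1O)Cl>>[Pd:2]1([Br:5])(<-[c:6]2([CH2:1][CH2:4]1)c(O)c1c(c(c2)Cl)ccc(n1)-c1[nH]c2ccccc2c1)<-[P:3](c1ccccc1)(C)C`. What happens here is an insertion of an alkene into a bond between palladium and an aryl carbon. What sits on the metal? In the starting complex Pd2 holds dimethylphenylphosphine and bromide. Beside them you find the ring carbon C6 and the ethene unit C1-C4, held side-on. A neural network potential named OrbMol v2 provided the geometries and energies. As drawn, C6-C1 forms, Pd2-C1 breaks and Pd2-C6 loosens. On Pd2, C6 lies opposite Br5 at the start and C4 opposite P3 at the end; rearranged forms were left out. At the start the alkene already lies in the plane of the other ligands, and the cost of turning it from an upright form is not counted. At the end C6 still fills a site on Pd2, and the drawing gives this looser hold as an arrow.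

The forecaster had the structures, the type of step, the method and a remark on the start, and no number. The forecaster took the metal for a neutral square-planar palladium centre and reasoned that, with the alkene already in the plane, the usual cost of rotating it was largely paid in the starting minimum, which took something off the climb. It judged that the aryl group migrated readily, its ipso carbon using the ring π system to bridge towards C1 while still holding Pd2. Against that, it weighed a neutral centre with a bromide donor as less electrophilic than a cationic one, and the alkene as not strongly activated. The small, strongly donating phosphine opposite the alkene was thought to weaken the hold on C1 somewhat and help the change, while the hydroxyl group added a mild electron-rich push and the remote groups counted for little. For the end, the forecaster set the new carbon-carbon sigma bond against the lost alkene π bond, and reasoned that the side contact from C6 recovered only part of the lost coordination, leaving a clearly downhill step. It pictured the saddle point as early to central, with the three-centre migration keeping the aryl group attached.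

What did the calculation find? C6-C1 is 2.70 Å at the outset, 1.92 Å at the top and 1.52 Å at the finish. At the outset C4-C1 is 1.35 Å, at the top 1.43 Å, at the finish 1.52 Å. And the metal's hold on the migrating ring? Pd2-C6 is 2.01 Å at the outset and 2.12 Å at the top. What of the ethene on the metal? Pd2-C1 runs from 2.35 Å through 2.39 Å at the top to 2.69 Å. Pd2-C4 passes from 2.07 Å at the top to 2.03 Å at the finish. Do the other ligands stay still? At the top Pd2-P3 comes to 2.33 Å; it is 2.28 Å at the outset and 2.41 Å at the finish. Pd2-Br5 is 2.53 Å at the outset, 2.47 Å at the top and 2.44 Å at the finish. How did the forecast do on this geometry? On C6-C1 in the transition state the forecaster offered 2.00 Å, which is 0.08 Å too long. The guess for Pd2-C6 at the saddle point, 2.13 Å, was 0.01 Å too long. OrbMol v2 approximates ωB97M-V/def2-TZVPD; a small network taught at this level on like steps corrected its electronic energies. Now turn to the energies. Barriers count from the first minimum, as gas-phase electronic energy. The calculation gives a barrier of 15.6 kcal/mol. The barrier rests on a single initial conformer. The guess of 17.0 kcal/mol for the barrier lay 1.4 kcal/mol too high. The end lies 2.5 kcal/mol below the start, and the profile gives an activation barrier of 18.1 kcal/mol for the way back. On the end minus the start the forecaster said -14.0 kcal/mol, which is 11.5 kcal/mol too low.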